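Put yourself where the forecaster stood. It could see the structures, the bonds that change, the level and the medium, and it could see no number from the calculation. So start where it started, with the reaction as drawn: `Cl[C:1]([CH:5]=[C:7]=[O:8])=[O:3].C[C:4](CF)=[O:6]>>C[C@:4]1(CF)[O:3][C:1](Cl)=[CH:5][C:7](=[O:8])[O:6]1`.

The step drawn here, read from left to right, is a [4+2] cycloaddition of an alpha-oxoketene with a carbonyl compound to a 1,3-dioxin-4-one.

Partner A is `[O:8]=[C:7]=[CH:5][C:1](=[O:3])Cl`, which bears C1, O3, C5, C7 and O8, and partner B is `C[C:4](=[O:6])CF`, which bears C4 and O6.

Read the labels before anything else. C1 carries the chlorine and is double-bonded to O3. C5 joins C1 to C7, and C7 is double-bonded to O8. In partner B, C4 carries a methyl group and a fluoromethyl group and is double-bonded to O6. Two bonds form, O3-C4 and C7-O6. In the product C1-C5 gains double-bond character, while O3-C1, C5-C7 and C4-O6 each drop to a single bond. The product, `C[C@@]1(CF)OC(=O)C=C(Cl)O1`, holds a six-membered ring.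

What would you reason from that alone? The forecaster reasoned that O6 would attack the ketene carbon C7 because that carbon looked like a hard electrophile and a ketone oxygen like a decent nucleophile. O3 should be a weak nucleophile because the chlorine on C1 would pull density away from it. The fluoromethyl group on C4 should help the O3-C4 closure, but it should also drain O6 and slow the attack on C7. The forecaster pictured C7-O6 as short at the transition state, while O3-C4 would stay long. The forecaster judged that the energy released by two new bonds would still leave a cost for organising the partners. The forecaster concluded that this uneven pair of bonds would place the transition state centrally overall.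

Now the calculation takes over, and you need its terms: barriers are counted from the separated molecules; unless something else is named they are given in electronic energy, in the gas phase, at ωB97M-V/def2-TZVP//B3LYP-D3(BJ)/def2-SVP.

How high is the climb? The calculation gives a 4.7 kcal/mol barrier in electronic energy above the separated molecules at ωB97M-V/def2-TZVP//B3LYP-D3(BJ)/def2-SVP in the gas phase.

The blind forecast of 17.0 kcal/mol for the barrier in electronic energy above the separated molecules at ωB97M-V/def2-TZVP//B3LYP-D3(BJ)/def2-SVP in the gas phase came out 12.3 kcal/mol too high.

Beyond the saddle point comes a -19.2 kcal/mol reaction energy in electronic energy between the separate, relaxed molecules of the two sides at ωB97M-V/def2-TZVP//B3LYP-D3(BJ)/def2-SVP in the gas phase. Which pairing of frontier orbitals lies closer? The gap from the HOMO of partner B to the LUMO of partner A at B3LYP-D3(BJ)/def2-SVP, 4.7 eV, is smaller than the gap from the HOMO of partner A to the LUMO of partner B at B3LYP-D3(BJ)/def2-SVP, 7.1 eV.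

Next, the geometry of the saddle point. Take the bond to the ketene carbon: the optimised structure has C7-O6 measuring 1.76 Å at the transition state.

The forecast of 1.75 Å for C7-O6 came out 0.01 Å too short, which counts as a hit.

And the other new bond? Here you find O3-C4 measuring 2.19 Å.

The forecast of 2.35 Å for O3-C4 came out 0.16 Å too long.

Once the ring is closed, the path ends with C7-O6 measuring 1.39 Å at the product end of the path and O3-C4 measuring 1.45 Å.

How far has each bond come by the saddle point? You need one more convention here: bond orders are Wiberg bond orders in the IAO basis and charges are IAO charges, at B3LYP-D3(BJ)/def2-SVP. The two new bonds stand at C7-O6 with a bond order of 0.45 at the transition state and O3-C4 with a bond order of 0.16. C7-O6 has covered 46% of the way to its product bond order, and O3-C4 has covered 18% of the way to its product bond order. The two forming bonds have made 32% of their change in bond order on average, and the computed structure has a synchronicity of 0.56 at the transition state. Inside partner A you read C1-C5 with a bond order of 1.28 at the transition state, C5-C7 with a bond order of 1.35 and O3-C1 with a bond order of 1.63. What about electron flow between the partners? Partner B has given up 0.23 e of charge at the transition state, and partner A has taken up 0.23 e of charge at the transition state.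

As to the look of the saddle point, the blind forecast that the transition state would be central does not hold: this is an early transition state.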